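On the alkyne `C[C:9]#[C:8]C(F)F`, C9 bears a methyl group and C8 a difluoromethyl group. Its partner `COC([C:1]#[N+:7][S-:6])OC` is a chain of C1, N7 and S6, and C1 bears a dimethoxymethyl group, with two methoxy oxygens on one carbon. The reaction as drawn is `COC(OC)[C:1]#[N+:7][S-:6].C[C:9]#[C:8]C(F)F>>COC(OC)[c:1]1[n:7][s:6][c:8](C(F)F)[c:9]1C`: C1-C9 and S6-C8 form, and a ring closes through C1, N7, S6, C8 and C9.

What is changed? The other member starts from `[S-:6][N+:7]#[C:1]c1ccccc1`, with a phenyl group on C1 and the same alkyne. The change sits on an atom that gains a bond.

What should this change do to the barrier? The forecaster pictured the phenyl group as conjugated with the dipole. It reasoned that bending on the way to the transition state would give up part of that conjugation and cost the phenyl dipole distortion. It expected the raised occupied orbital of the phenyl dipole to help the interaction with the alkyne, but by less than the distortion cost. It reasoned that the saturated acetal carbon of the dimethoxymethyl group would have no conjugation to lose. The forecaster expected a lower barrier for the dimethoxymethyl member. It thought that competing electronic effects would partly offset this distortion advantage.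

Unless something else is named, an energy here is an electronic energy at ωB97M-V/def2-TZVP on geometries from B3LYP-D3(BJ)/def2-SVP in the gas phase and a barrier is counted from the complex of the two partners. The blind forecast that the dimethoxymethyl member would have the lower barrier holds: the barrier in electronic energy above the complex of the two partners at ωB97M-V/def2-TZVP//B3LYP-D3(BJ)/def2-SVP in the gas phase for the dimethoxymethyl member, 17.2 kcal/mol, is lower than that for the phenyl member, 19.0 kcal/mol. On the size of the gap, the blind forecast of 1.5 kcal/mol for the gap by which the dimethoxymethyl member would lie below the other, both barriers taken in electronic energy above the complex of the two partners at ωB97M-V/def2-TZVP//B3LYP-D3(BJ)/def2-SVP in the gas phase, came out 0.3 kcal/mol too small, which counts as a hit.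

Set side by side, the barrier in electronic energy above the complex of the two partners at ωB97M-V/def2-TZVP//B3LYP-D3(BJ)/def2-SVP in the gas phase of the dimethoxymethyl member lies 1.8 kcal/mol below that of the phenyl member.

What do the two transition states look like? Charges are IAO charges and bond orders are Wiberg bond orders in the IAO basis, at B3LYP-D3(BJ)/def2-SVP. The group sits on C1. The bond to ask about now is C1-C9. The dimethoxymethyl member shows C1-C9 at 2.35 Å and S6-C8 at 2.74 Å at the transition state of the dimethoxymethyl member. The phenyl member shows C1-C9 at 2.36 Å and S6-C8 at 2.63 Å at the transition state of the phenyl member.

Now S6-C8. S6-C8 at the transition state of the dimethoxymethyl member, 2.74 Å, is longer than that bond at the transition state of the phenyl member, 2.63 Å.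

How evenly do the two bonds change in each member? At the transition state of the dimethoxymethyl member, C1-C9 and S6-C8 are about equally far along, and at the transition state of the phenyl member, S6-C8 and C1-C9 are about equally far along. The transition state is early in both members.

What sits on the atom that carries the group? Here the charge on C1 at the transition state of the dimethoxymethyl member, 0.07 e, is more negative than that at the transition state of the phenyl member, 0.11 e. For the rest, the two members are about the same in the C1-C9 distance, the charge on S6, the charge on C9 and the charge on C8, all at the transition state.

Where does the step end? The reaction energy in electronic energy between the minima at the two ends of the path at ωB97M-V/def2-TZVP//B3LYP-D3(BJ)/def2-SVP in the gas phase for the phenyl member, -76.4 kcal/mol, is higher than that for the dimethoxymethyl member, -80.9 kcal/mol.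

The calculation also holds a barrier for the dimethoxymethyl member of 16.1 kcal/mol in electronic energy above the complex of the two partners at B3LYP-D3(BJ)/def2-SVP in the gas phase. Beside it stands a barrier for the phenyl member of 18.3 kcal/mol in electronic energy above the complex of the two partners at B3LYP-D3(BJ)/def2-SVP in the gas phase.

Does the S6-C8 distance at the transition state go along with the barrier in this pair?

In this pair the lower barrier in electronic energy above the complex of the two partners at ωB97M-V/def2-TZVP//B3LYP-D3(BJ)/def2-SVP in the gas phase goes with the longer S6-C8 distance at the transition state.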